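`COC(=O)[C:4](C#N)=[N+:2]=[N-:6].C[C:1]#[CH:9]`

How far along its path does the saddle point of this step lie, and where does that stand among steps of its kind?

Start with the ring of atoms in which the bonds change: at the saddle point, five reacting atoms make up that ring, namely C4, N2, N6, C1 and C9. The reaction as drawn is `COC(=O)[C:4](C#N)=[N+:2]=[N-:6].C[C:1]#[CH:9]>>COC(=O)[C@@:4]1(C#N)[N:2]=[N:6][C:1](C)=[CH:9]1`. As drawn, from left to right, this step is a 1,3-dipolar cycloaddition of a diazo compound to an alkyne.

Take the two molecules in turn. The diazo compound is `COC(=O)[C:4](C#N)=[N+:2]=[N-:6]`. Its carbon C4 carries the methyl ester group and the cyano group, and a double bond joins it to N2. N2 bears the formal plus charge, and a double bond joins it to the terminal nitrogen N6, which bears the formal minus charge. The chain of C4, N2 and N6 therefore has three atoms, and none of them carries a hydrogen. The alkyne is propyne, `[CH:9]#[C:1]C`. Its triple bond joins C1 and C9. C1 carries a methyl group and C9 carries a hydrogen atom, so the two ends of the triple bond differ.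

The product is `COC(=O)[C@:4]1(C#N)[CH:9]=[C:1](C)[N:6]=[N:2]1`. Its ring has five atoms: going round, they are C4, N2, N6, C1, C9 and then C4 again. Two bonds form. C4-C9 is a new bond, and it joins the carbon with the ester and cyano groups to the alkyne carbon with the hydrogen. N6-C1 is a new bond, and it joins the terminal nitrogen to the alkyne carbon with the methyl group. So the two ends of the three-atom chain each take one alkyne carbon.

The other bonds of the ring change as well. C4-N2 drops to a single bond. C9-C1 drops to a double bond, with the methyl group still on C1 and the hydrogen still on C9. Between N2 and N6, the drawn structures show a double bond on each side of the arrow. The formal charges on N2 and N6 are gone in the drawn product. C4 keeps the ester and cyano groups and now has four different neighbours: those two groups, N2 and C9.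

How far a bond has come means the share that it has made of its change in Wiberg bond order between the path's two ends; energies are electronic, at B3LYP-D3(BJ)/def2-SVP, in the gas phase, counted from the complex of the two partners. This step's barrier is 24.3 kcal/mol and its reaction energy -32.5 kcal/mol. The saddle point has C4-C9 at 2.22 Å (bond order 0.30) and N6-C1 at 2.19 Å (bond order 0.31). At the saddle point the two forming bonds have come 30% of their way on the mean; its class, 233 steps computed alike, has a median of 27%, with eight of ten from 23% to 30%: this step lies at the upper edge of that span, within a point of its end. Of these steps the half with a reaction energy of -44.0 kcal/mol or under has its saddle points at a median of 25%, the other half at 28%: in this class the bonds have come less far at the saddle points of the more downhill steps; this step is of the less downhill half. Its class beside two others computed alike, in the order of their median reaction energies; each gives that median and the median of how far the bonds have come at the saddle points: this step's own class, 233 steps: -44.0 kcal/mol, 27%; 2,117 steps of the kind a Claisen-type [3,3]-sigmatropic rearrangement of an allyl vinyl or allyl aryl ether, sulfide or amine: -16.3 kcal/mol, 44%; 73 steps of the kind a 1,5-shift of an acyl group between the two oxygens of an enol ester of a 1,3-dicarbonyl compound: +0.3 kcal/mol, 50%. In this step's class the bonds have come within 4 points of the class's median in eight of ten or more of the steps: so much to allow for on a next step of the class; less far the more downhill that next step is.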